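Look at the reaction as drawn: `CC[N-:6]/[N+:8](C)=[N:2]/C.COC(=O)[CH:4]=[CH2:5]>>CC[N:6]1[N:8](C)[N:2](C)[CH2:5][C@H:4]1C(=O)OC`. What sits on the three nitrogens? N6, at one end of the chain, carries the ethyl group and the formal negative charge. N8, in the middle, carries a methyl group and the formal positive charge. N2, at the other end, carries a methyl group and is joined to N8 by a double bond. So you have three nitrogens in a row, each bearing one alkyl group.

What about the other molecule, `COC(=O)[CH:4]=[CH2:5]`? C4 carries the methyl ester group and one hydrogen. C5, at the other end of the carbon-carbon double bond, is a methylene end with two hydrogens.

Which end of the chain goes to which carbon? Read the product: `CC[N:6]1[N:8](C)[N:2](C)[CH2:5][C@H:4]1C(=O)OC`. N2, with its methyl group, is bonded to C5, the methylene carbon. N6, with its ethyl group, is bonded to C4, the carbon that holds the ester group. So N2-C5 forms and N6-C4 forms, in the same step. What becomes of the double bonds? N2-N8 drops to a single bond, and C5-C4 drops to a single bond as well.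

Now count the ring in the product: N6, N8, N2, C5 and C4 make five atoms, and C4 closes back on N6. Each nitrogen keeps its alkyl group, and you will find no formal charge left on any of them. C4 now bears four different groups, and the product is drawn with one defined configuration there.

At the saddle point the reacting atoms form a ring of five atoms, and the shape is exo, with the ester carbonyl group s-cis to the reacting C5-C4 double bond. How high is that saddle point?

Energies are electronic, at B3LYP-D3(BJ)/def2-SVP; the barrier is counted from the complex of the two partners; each number in a solvent rests on single points at the gas-phase geometries and is set against the gas phase; 0.5 kcal/mol or less counts as about the same. The calculation gives this step a barrier of 15.4 kcal/mol in the gas phase. Acetonitrile lowers the barrier by 1.2 kcal/mol in the conductor-like model and lowers it by 1.4 kcal/mol in SMD. Toluene lowers the barrier by 0.6 kcal/mol in the conductor-like model and lowers it by 1.0 kcal/mol in SMD. Acetonitrile leaves the barrier 0.6 kcal/mol below where toluene leaves it, both in the conductor-like model. The charges are IAO charges. The labelled atoms are the three chain nitrogens N6, N8 and N2 and the two alkene carbons C4 and C5: N2-C5 and N6-C4 form at them, and N2-N8 and C5-C4 each drop to a single bond. The labelled atoms bear 0.26 e less charge, whatever its sign, at the transition state than at the reactant end of the path. Of every 100 steps computed alike whose labelled atoms bear over 0.10 e less charge, signs aside, at the transition state, acetonitrile in the conductor-like model lowers the barrier in 31, leaves it about the same in 35 and raises it in 34: this step is one of the 31 with the lower barrier; in SMD acetonitrile lowers this step's barrier.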